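Notes for later: read the drawing before touching any energy. The reaction as drawn is `[CH:3]#[N+:5][NH-:8].FC(F)C[C:4]#[CH:7]>>FC(F)C[c:4]1[nH:8][n:5][cH:3][cH:7]1`. On the left, `[CH:3]#[N+:5][NH-:8]` is a chain of three heavy atoms: C3 carries one hydrogen and a triple bond to N5, N5 carries the formal plus charge, and N8 carries one hydrogen and the formal minus charge. The other molecule, `[CH:7]#[C:4]CC(F)F`, is an alkyne. C7 is the end of the triple bond that carries one hydrogen. C4 is the inner alkyne carbon, and the only substituent sits there: a methylene group joined to a carbon with two fluorine atoms. The two reacting ends of the alkyne differ, then, one with a hydrogen and one with that fluorinated chain. The ends of the three-atom chain differ as well, a carbon at C3 and a nitrogen at N8.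

The step drawn here, read from left to right, is a 1,3-dipolar cycloaddition of a nitrile imine to an alkyne.

On the right, `FC(F)C[c:4]1[cH:7][cH:3][n:5][nH:8]1` is a five-membered ring with two adjacent nitrogens. Reading the labels, C3-C7 forms and N8-C4 forms. The new ring runs C4, N8, N5, C3, C7 and back to C4. The fluorinated chain stays on C4, right beside N8, the nitrogen that keeps its hydrogen. C3-N5 and C7-C4 are triple as drawn on the left, and on the right both are ring bonds.

Conventions for the rest: what follows is electronic energy at B3LYP-D3(BJ)/def2-SVP in the gas phase, with each barrier counted from the complex of the two partners, wherever nothing else is named. Likewise, by bond order is meant the Wiberg bond order in the IAO basis.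

Where does the transition state lie? Judged by how far the bond changes have come at the transition state, 16% on average (under 40% early, over 60% late), the transition state is early; the per cent of the stretch says where it lies on the way, which is another measure. The transition state is reached at 19% of the stretch of the path in which the bonds change. How high does it stand? The climb comes out as a barrier of 10.1 kcal/mol in electronic energy above the complex of the two partners at B3LYP-D3(BJ)/def2-SVP in the gas phase. Beside that sits a barrier of 12.4 kcal/mol in electronic energy above the complex of the two partners at ωB97M-V/def2-TZVP//B3LYP-D3(BJ)/def2-SVP in the gas phase. Along the path the bonds change in one stage.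

Now the atoms of the two new bonds: C3 with C7, N8 with C4. Along these pairs, the point at 19% of the stretch of the path in which the bonds change has an electronic energy at B3LYP-D3(BJ)/def2-SVP in the gas phase of 10.1 kcal/mol above the complex of the two partners, with 2.25 Å for C3-C7 (bond order 0.26), 2.53 Å for N8-C4 (0.17). Then, for the same pairs, the point at 52% of that stretch has an energy of -16.3 kcal/mol, with 1.74 Å for C3-C7 (bond order 0.86), 2.21 Å for N8-C4 (0.58).

The path goes on beyond the point at 52% of that stretch: the energy there is still 89.0 kcal/mol above the minimum at the product end of the path. For the step as a whole, the calculation finds a reaction energy of -105.3 kcal/mol in electronic energy between the minima at the two ends of the path at B3LYP-D3(BJ)/def2-SVP in the gas phase.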